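Question: what happens, bond by bond, in `C[C:6](C)=[O+:5][O-:8].Clc1cccc(CC[SH:4])c1>>C[C:6](C)([O:5][OH:8])[S:4]CCc1cccc(Cl)c1`, and how high is the barrier of this step?

On the left, C6 carries two methyl groups and a double bond to O5. O5 bears a formal positive charge and is joined to O8, which bears a formal negative charge. S4 carries H4 and a two-carbon chain leading to a benzene ring with a chlorine substituent. Partner A is `C[C:6](C)=[O+:5][O-:8]`, which bears O5, C6 and O8, and partner B is `[SH:4]CCc1cccc(Cl)c1`, which bears H4 and S4. As drawn, from left to right, this step is an addition of the S-H bond of a single thiol molecule across a carbonyl oxide, computed in the gas phase.

On the right, C6 carries S4 as well as its two methyl groups and O5, and the former H4 sits on O8. So C6-S4 and O8-H4 are new bonds, S4-H4 breaks, and C6-O5 drops to a single bond. Two questions open at once. What do these bonds look like at the saddle point, and does the hydrogen leave S4 and arrive at O8 in concert?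

The optimised structure has C6-S4 at 2.70 Å and O8-H4 at 1.48 Å and S4-H4 at 1.49 Å at the transition state. In what follows, by bond order is meant the Wiberg bond order in the IAO basis, by charge the IAO charge, at B3LYP-D3(BJ)/def2-SVP. How far has each bond come at this point? C6-S4 has made 24% of its change in bond order at the transition state. O8-H4 has made 25% of its change in bond order, and S4-H4 has made 22% of its change in bond order. The three forming and breaking bonds have made 24% of their change in bond order on average, and the transition state is early. For the hydrogen, along the path O8-H4 and S4-H4 change together, and at the transition state, O8-H4 and S4-H4 are about equally far along. Over the whole reaction coordinate, the path runs in one stage.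

Which partner gives electrons? The calculation places a net charge of 0.01 e on partner A at the transition state and a net charge of -0.01 e on partner B at the transition state. What of H4 itself? The path takes it from a charge of 0.11 e on H4 at the reactant end of the path to a charge of 0.16 e on H4 at the transition state.

Energies come next, and here the level is M06-2X/def2-TZVP//B3LYP-D3(BJ)/def2-SVP in the gas phase, energies are told in electronic energy and a barrier is measured from the separated molecules, save where something else is named. Which pairing of frontier orbitals lies closer? The gap from the HOMO of partner B to the LUMO of partner A at B3LYP-D3(BJ)/def2-SVP, 4.8 eV, is smaller than the gap from the HOMO of partner A to the LUMO of partner B at B3LYP-D3(BJ)/def2-SVP, 5.3 eV. What does it cost to bend each partner into shape? The electronic distortion energy of partner A at B3LYP-D3(BJ)/def2-SVP in the gas phase, 9.3 kcal/mol, is larger than that of partner B, 4.6 kcal/mol. Against that cost stands an electronic interaction energy of -22.3 kcal/mol between the two distorted partners at the transition state at B3LYP-D3(BJ)/def2-SVP in the gas phase.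

How high is the barrier? The calculation gives a 6.3 kcal/mol barrier at M06-2X/def2-TZVP//B3LYP-D3(BJ)/def2-SVP in the gas phase, in electronic energy, above the complex of the two partners. The other reference point gives a -2.3 kcal/mol barrier at M06-2X/def2-TZVP//B3LYP-D3(BJ)/def2-SVP in the gas phase, in electronic energy, above the separated molecules. The separated molecules first bind to a complex that lies 8.6 kcal/mol below them; the saddle point lies above that complex and below the separated molecules: hence the minus sign. Where does the step end? It ends with a reaction energy of -45.0 kcal/mol at M06-2X/def2-TZVP//B3LYP-D3(BJ)/def2-SVP in the gas phase, in electronic energy, between the separate, relaxed molecules of the two sides.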